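Two bonds have to be made in `Cc1ccc([N:1]=[N+:6]=[N-:5])cc1.C[C:8]#[CH:3]>>Cc1ccc(-[n:1]2[n:6][n:5][c:8](C)[cH:3]2)cc1`: N1-C3 and N5-C8. The azide `Cc1ccc([N:1]=[N+:6]=[N-:5])cc1` holds a chain of three nitrogens. N1 carries the benzene ring, N6 stands in the middle of the chain, and N5 is the terminal nitrogen. As drawn, N6 bears a formal positive charge and N5 a formal negative charge. The benzene ring has a methyl group para to the azide. The alkyne `C[C:8]#[CH:3]` joins C8, which bears a methyl group, to C3, which bears the one hydrogen of the alkyne, through a triple bond. N1 is thus to be joined to the terminal carbon C3, and N5 to the methyl-bearing C8.

The product `Cc1ccc(-[n:1]2[n:6][n:5][c:8](C)[cH:3]2)cc1` carries a five-membered ring of three nitrogens and two carbons, and it has no formal charges. Its ring runs N1, N6, N5, C8, C3 and back to N1. C3 keeps its hydrogen, and C8 keeps its methyl group. C3 lies between N1 and C8, which leaves the benzene ring and the C8 methyl group on ring atoms one atom apart. N6-N5 and C3-C8 are both ring bonds in this structure.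

The step drawn here, read from left to right, is a 1,3-dipolar cycloaddition of an azide to an alkyne.

Three matters are open: where the transition state lies on the path, how high it stands, and how far the two forming bonds have come there. Two conventions apply to what comes next. Unless something else is named, an energy here is an electronic energy at B3LYP-D3(BJ)/def2-SVP in the gas phase and a barrier is counted from the complex of the two partners. Bond orders are Wiberg bond orders in the IAO basis.

Following the reaction from the reactant end, the atoms to look at are N1 with C3 and N5 with C8. Once 25% of the stretch of the path in which the bonds change lies behind, the electronic energy at B3LYP-D3(BJ)/def2-SVP in the gas phase has come to 19.9 kcal/mol above the complex of the two partners; N1-C3 measures 2.25 Å (bond order 0.22), N5-C8 measures 2.23 Å (0.24).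

Where does the transition state lie? 31% of the stretch of the path in which the bonds change lies before the transition state.

How high does it stand? The saddle point presents a barrier of 20.3 kcal/mol in electronic energy above the complex of the two partners at B3LYP-D3(BJ)/def2-SVP in the gas phase. Next to this stands a barrier of 24.5 kcal/mol in electronic energy above the complex of the two partners at ωB97M-V/def2-TZVP//B3LYP-D3(BJ)/def2-SVP in the gas phase.

How far have the two forming bonds come at the saddle point? At the transition state the two forming bonds stand, on average, at 23% of their change in bond order; under 40% counts as early and over 60% as late, so it is early; the per cent of the stretch measures something else, the place on the way. The path has a single stage.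

Beyond the saddle point, the atoms to read are again N1 with C3 and N5 with C8. Once 51% of the stretch of the path in which the bonds change lies behind, the electronic energy at B3LYP-D3(BJ)/def2-SVP in the gas phase has come to 13.5 kcal/mol above the complex of the two partners; N1-C3 measures 2.01 Å (bond order 0.53), N5-C8 measures 1.90 Å (0.61).

The path goes on beyond the point at 51% of that stretch: the energy there is still 78.9 kcal/mol above the minimum at the product end of the path. The step as a whole carries a -65.4 kcal/mol reaction energy in electronic energy between the minima at the two ends of the path at B3LYP-D3(BJ)/def2-SVP in the gas phase.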